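Look at this as if you had nothing but the structures: `C/C(C(F)F)=[C:1]1/[CH2:8][C:7](=O)[O:4]1>>CC(C(F)F)=[C:1]=[CH2:8].O=[C:7]=[O:4]`. The forecaster thought of the four-membered lactone ring right away: it would fall apart in one event into an allene and carbon dioxide. As drawn, from left to right, this step is a loss of carbon dioxide from a 4-alkylidene beta-lactone to an allene.

What can you read off the drawing? The ring holds C1, C8, C7 and O4. C1 carries the exocyclic double bond to a carbon with a methyl group and a difluoromethyl group, C8 is a methylene, and C7 bears the carbonyl oxygen. Two bonds break, C8-C7 and O4-C1. C8-C1 rises to a double bond, and C7-O4 rises to a double bond.

How high should the barrier be? The forecaster judged that two pulls would compete. It reasoned that forming carbon dioxide should make the step strongly exothermic and should pull the barrier down. It also argued that the simplest orbital picture would forbid the step, so the path would need a twisted transition state. The forecaster inferred a figure for the barrier from those two pulls.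

And the ring bonds? The forecaster reasoned that stretching O4-C1 would leave a vinyl-type cation at C1, and mistakenly held that the exocyclic double bond should stabilise it, though that π bond lies at right angles to the empty orbital. It thought that breaking C8-C7 early would put negative charge on a methylene carbon that it wrongly took to be unstabilised: C8 is allylic, so the charge can spread once the methylene twists. It expected O4-C1 to be stretched at the transition state and C8-C7 to be stretched somewhat further.

Where would the saddle point sit? The forecaster reasoned that the exothermicity would pull it earlier than the bond-breaking pattern alone would suggest, and it concluded that the transition state would be central.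

Now turn to the calculation. What follows is electronic energy at M06-2X/def2-TZVP on geometries from B3LYP-D3(BJ)/def2-SVP in the gas phase wherever nothing else is named, with each barrier counted from the reactant at its lowest located minimum. The overall balance comes to a reaction energy of -0.2 kcal/mol in electronic energy between the separate, relaxed molecules of the two sides at M06-2X/def2-TZVP//B3LYP-D3(BJ)/def2-SVP in the gas phase. At this level the step is less exothermic than the forecaster expected. And the climb? On the geometries optimised at B3LYP-D3(BJ)/def2-SVP, the saddle point's and those of the minima on both sides, the barrier in electronic energy above the reactant at its lowest located minimum in the gas phase comes to 49.6 kcal/mol at B3LYP-D3(BJ)/def2-SVP, 49.3 kcal/mol at B3LYP/6-31G(d), 57.3 kcal/mol at M06-2X/6-31G(d), 52.0 kcal/mol at PBE0-D3(BJ)/def2-TZVP and 54.8 kcal/mol at M06-2X/def2-TZVP. The blind forecast of 35.0 kcal/mol for the barrier in electronic energy above the reactant at its lowest located minimum at M06-2X/def2-TZVP//B3LYP-D3(BJ)/def2-SVP in the gas phase came out 19.8 kcal/mol too low.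

What does a continuum medium do to that climb? Going from the gas phase to a conductor-like polarizable continuum model of acetonitrile at B3LYP-D3(BJ)/def2-SVP, in electronic energy, lowers the barrier, counted from the reactant at its lowest located minimum, by 2.5 kcal/mol. Next, going from the gas phase to a conductor-like polarizable continuum model of toluene at B3LYP-D3(BJ)/def2-SVP, in electronic energy, lowers the barrier, counted from the reactant at its lowest located minimum, by 1.3 kcal/mol.

Let us go to the geometry. The optimised structures have C8-C7 at 1.53 Å at the reactant end of the path and C8-C7 at 1.80 Å at the transition state. The forecast of 2.15 Å for C8-C7 came out 0.35 Å too long. On the oxygen side they have O4-C1 at 1.40 Å at the reactant end of the path and O4-C1 at 2.15 Å at the transition state. The forecast of 2.05 Å for O4-C1 came out 0.10 Å too short, which counts as a hit.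

How many stages does the path have? The path has a single stage.

Now look at the bonds themselves. The bond orders are of Wiberg's kind, in the IAO basis and the charges are IAO charges, at B3LYP-D3(BJ)/def2-SVP. The saddle point has C8-C7 with a bond order of 0.54 at the transition state and O4-C1 with a bond order of 0.20. The remaining ring bonds show C8-C1 with a bond order of 1.32 and C7-O4 with a bond order of 1.48.

How far along is each breaking bond? C8-C7 stands at 43% of its change in bond order, and O4-C1 stands at 80% of its change in bond order. O4-C1 is further along than C8-C7 at the transition state. On average the two breaking bonds stand at 61% of their change in bond order at the transition state, with a synchronicity of 0.70 at the transition state. The blind forecast that the transition state would be central does not hold: the saddle point is late.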